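Both reactions start from `C=[CH:8]C`, whose carbon C8 bears the hydrogen H8 and a methyl group. The second partner is `[H]/N=[CH:1]/[O:7]C` in the hydrogen member and `[H]/N=[C:1](\C)[O:7]C` in the methyl member. In each of these, C1 carries the methoxy oxygen O7 and is double-bonded to nitrogen. The one change is the group on C1, and C1 is itself a reacting atom: C1-C8 forms and C1-O7 breaks. At the other two corners, O7-H8 forms and C8-H8 breaks, and the methoxy group leaves as `C[OH:7]`. The reacting atoms C1, O7, H8 and C8 form a ring of four atoms at the transition state.

From these structures the forecaster reasoned that a methyl group on C1 would act as a weak donor and make C1 a poorer acceptor for the incoming C8. It expected that methyl group to be forced close to the groups on C8 and to the departing methoxy group. The approach of C8 would be open with a hydrogen on C1. The forecaster concluded that the hydrogen member would have the lower barrier, and it guessed a size for the gap between the two members.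

Unless something else is named, an energy here is an electronic energy at ωB97M-V/def2-TZVP on geometries from B3LYP-D3(BJ)/def2-SVP in the gas phase, and a barrier is counted from the complex of the two partners. On the order of the two barriers, the blind forecast that the hydrogen member would have the lower barrier holds: the barrier in electronic energy above the complex of the two partners at ωB97M-V/def2-TZVP//B3LYP-D3(BJ)/def2-SVP in the gas phase for the hydrogen member, 87.6 kcal/mol, is lower than that for the methyl member, 89.2 kcal/mol. The blind forecast of 3.0 kcal/mol for the gap by which the hydrogen member would lie below the other, both barriers taken in electronic energy above the complex of the two partners at ωB97M-V/def2-TZVP//B3LYP-D3(BJ)/def2-SVP in the gas phase, came out 1.4 kcal/mol too large, which counts as a hit. Between the two members, the barrier in electronic energy above the complex of the two partners at ωB97M-V/def2-TZVP//B3LYP-D3(BJ)/def2-SVP in the gas phase of the methyl member lies 1.6 kcal/mol above that of the hydrogen member.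

Next come the two transition states. Bond orders are Wiberg bond orders in the IAO basis, at B3LYP-D3(BJ)/def2-SVP. C1 carries the varied group, and the question to put there is how far C1-O7 has come. The share of its change in bond order that C1-O7 has made at the transition state of the methyl member, 52%, is larger than that at the transition state of the hydrogen member, 46%. Each member then has its own relation between this bond and its neighbours in the ring. For the bonds at C1, C1-O7 and C1-C8 are about equally far along at the transition state of the hydrogen member. For the two bonds at O7, C1-O7 and O7-H8 are about equally far along at the transition state of the methyl member. Turning to C8, C8-H8 is further along than C1-C8 at the transition state of the hydrogen member, and C8-H8 is further along than C1-C8 at the transition state of the methyl member. Apart from C1-O7, the two members are about the same in the mean share of their change in bond order that the four forming and breaking bonds have made, the share of its change in bond order that C1-C8 has made, the share of its change in bond order that O7-H8 has made, the share of its change in bond order that C8-H8 has made and the synchronicity, all at the transition state. On the position along the path, the transition state is central in both members.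

For the step as a whole, the reaction energy in electronic energy between the minima at the two ends of the path at ωB97M-V/def2-TZVP//B3LYP-D3(BJ)/def2-SVP in the gas phase for the methyl member, 3.0 kcal/mol, is higher than that for the hydrogen member, 1.2 kcal/mol. The calculation also gives an 82.9 kcal/mol barrier in electronic energy above the complex of the two partners at B3LYP-D3(BJ)/def2-SVP in the gas phase for the hydrogen member. Beside it stands an 83.5 kcal/mol barrier in electronic energy above the complex of the two partners at B3LYP-D3(BJ)/def2-SVP in the gas phase for the methyl member.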